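Molecule A, `O=C(Nc1cc([c:2](cc1)[N:1]([CH2:4]c1ccc(cc1C)C)[C:3](=[O:5])C)SCc1ccc(cc1C)C)C`, opens at an acetylamino group on a benzene ring. Para to that group stands C2, and the ring carbon beside C2 carries a sulfur atom, which leads through a methylene group to a dimethylphenyl ring with its methyl groups ortho and para to the link. C2 is bonded to N1, the nitrogen of the moving part; N1 also holds C3, the carbonyl carbon of an acetyl group with O5 as its oxygen, and C4, a methylene carbon leading to another dimethylphenyl ring of the same pattern. The origin of the coordinates and energies is OrbMol v2 (a neural network potential). Molecule B, `c1c(cccn1)-c1csc(-c2cn[cH:12][c:11](c2)[N:7]([C:10](=[O:9])[CH:8]2CC2)[CH2:6]C)c1`, opens at a pyridine ring, joined at a carbon meta to its ring nitrogen to a thiophene ring. The thiophene leads on to another pyridine ring, in which C12 lies between the ring nitrogen and C11. C11 is bonded to N7, which also holds C6, the methylene carbon of an ethyl group, and C10, a carbonyl carbon with O9 as its oxygen and C8 of a cyclopropane ring as its other neighbour. In each the step is a turn about the bond from carbon to nitrogen of an N-aryl amide. At the moving part the drawings share a plan: each nitrogen holds a carbonyl carbon, an aromatic ring carbon and a methylene carbon. They part in what those atoms carry. C3 bears a methyl group where C10 bears a cyclopropane ring; C4 leads to an aromatic ring where C6 ends in a methyl group; C2 has a sulfur-bearing neighbour where the ring carbons beside C11 carry hydrogen. These molecules differ in more than the groups next to the axis. C4 and C2 of molecule A trade places: C4 is on the side of O5 in the form it leaves, C2 in the form it reaches. C3-N1 of molecule A reads 1.45 Å at the transition state, against 1.37 Å in the form it leaves and 1.38 Å in the form it reaches. The potential approximates ωB97M-V/def2-TZVPD. The energies follow the same path from its start. The scale is gas-phase electronic energy, from the first minimum. The path demands a climb of 17.8 kcal/mol to the saddle point for molecule A. A single starting conformer stands behind each barrier. The end of molecule A lies 5.5 kcal/mol above the start. Molecule B takes the same kind of step, and its path can be followed atom by atom. C6 and C11 of molecule B trade places: C6 is on the side of O9 in the form it leaves, C11 in the form it reaches. The torsion O9-C10-N7-C6 of molecule B reads 76° in the transition state, against about 0° in the form it leaves and about 170° in the form it reaches. The torsion angle O9-C10-N7-C11 of molecule B is about 175° in the form it leaves, -70° at the transition state and about 0° in the form it reaches. At the transition state both groups on N7 of molecule B lean toward O9, one on each face of the carbonyl plane. At the saddle point C10-N7 of molecule B comes to 1.45 Å; it is 1.37 Å in the form it leaves and 1.38 Å in the form it reaches. In the form it leaves C10-O9 of molecule B is 1.22 Å, at the saddle point 1.20 Å, in the form it reaches 1.22 Å. At the saddle point the total of the bond angles around N7 of molecule B comes to about 350°; it is 360° in the form it leaves and 360° in the form it reaches. The group joined through C10-C8 of molecule B turns as well, and a turn about N7-C11 of molecule B comes with the motion. In the form it leaves the tilt about N7-C11, counted from flat, of molecule B is about 70°, at the transition state about 20°, in the form it reaches about 40°. The crossing meets a barrier of 12.7 kcal/mol for molecule B, against 10.0 kcal/mol for the reverse step of molecule B. A single saddle point was located per molecule, and others may exist. Counted from the start, the final form of molecule B is 2.7 kcal/mol higher. Molecule B passes over a barrier 5.1 kcal/mol lower than that of molecule A.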